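`FC(F)(F)C[C:9](CC(F)(F)F)=[S:8].C[C:10](=[O:2])[O:5][OH:1]`

I read the drawing. C9 carries S8 by a double bond. C9 also carries two methylene groups, and each methylene group carries a trifluoromethyl group. On the peracid, C10 carries a methyl group, O2 by a double bond and O5 by a single bond. O5 is joined to O1, and O1 carries H1. I write the step down: `FC(F)(F)C[C:9](CC(F)(F)F)=[S:8].C[C:10](=[O:2])[O:5][OH:1]>>FC(F)(F)C[C:9](CC(F)(F)F)=[S:8]=[O:1].C[C:10]([OH:2])=[O:5]`. As drawn, from left to right, this step is an oxidation of a thiocarbonyl compound at sulfur to a sulfine (a thiocarbonyl oxide) by a peracid.

Which bonds must change? S8-O1 forms. H1-O2 forms. O1-H1 breaks. O1-O5 breaks. O5-C10 gains double-bond character, and C10-O2 drops to a single bond. So two bonds form and two break.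

Now I turn to what a forecaster made of these structures. The forecaster reasoned that the trifluoromethyl groups would make S8 a poorer nucleophile. It thought that thiocarbonyl sulfur would still be quite reactive toward electrophilic oxygen. The barrier should come from weighing these two points. The forecaster reasoned that H1 would stay largely on O1 at the transition state. It assumed that H1 would slide over to O2 only once O5 had gained enough negative charge. The forecaster concluded that O1-O5 would change before O1-H1. It pictured a path in two stages: oxygen transfer, then proton relocation. The forecaster reasoned that a strongly exothermic step should reach its saddle before the halfway point, but that the O1-O5 stretch there would be considerable. It concluded that the transition state would be central.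

I fix my terms now. Energies are given in electronic energy at B3LYP-D3(BJ)/def2-SVP in the gas phase and a barrier is counted from the complex of the two partners, unless something else is named. By bond order is meant the Wiberg bond order in the IAO basis, by charge the IAO charge.

I follow the path. I watch S8-O1, H1-O2, O1-H1 and O1-O5. 3% into the stretch of the path in which the bonds change, the electronic energy at B3LYP-D3(BJ)/def2-SVP in the gas phase stands at 9.6 kcal/mol above the complex of the two partners; S8-O1 is 2.50 Å long (bond order 0.08), H1-O2 is 1.75 Å long (0.10), O1-H1 is 0.99 Å long (0.74), O1-O5 is 1.47 Å long (0.90).

Where does the transition state lie? The transition state is reached at 47% of the stretch of the path in which the bonds change. The blind forecast that the transition state would be central does not hold: judged by how far the bond changes have come at the transition state, 29% on average (under 40% early, over 60% late), the transition state is early; the per cent of the stretch says where it lies on the way, which is another measure.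

How high is it? The calculation gives a 25.6 kcal/mol barrier at ωB97M-V/def2-TZVP//B3LYP-D3(BJ)/def2-SVP in the gas phase, in electronic energy, above the complex of the two partners. The path's own profile carries an 18.3 kcal/mol barrier at B3LYP-D3(BJ)/def2-SVP in the gas phase, in electronic energy, above the complex of the two partners. The blind forecast of 13.0 kcal/mol for the barrier in electronic energy above the complex of the two partners at B3LYP-D3(BJ)/def2-SVP in the gas phase was 5.3 kcal/mol too low.

Do O1-O5 and O1-H1 change together or one after the other? The blind forecast that O1-O5 would change before O1-H1 along the path holds: along the path O1-H1 lags behind O1-O5. O1-O5 reaches half of its change at 46% of the stretch of the path in which the bonds change, and O1-H1 reaches half of its change at 84% of that stretch.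

And S8-O1? S8-O1 reaches half of its change at 56% of that stretch.

What about H1-O2 and O1-H1? Along the path H1-O2 and O1-H1 change together. On the shape of the path, the blind forecast that the path would run in two stages does not hold: the path has a single stage.

I look at H1-O2 and O1-H1 once more, with S8-O1 and O1-O5 beside them. 98% into the stretch of the path in which the bonds change, the electronic energy at B3LYP-D3(BJ)/def2-SVP in the gas phase stands at 18.0 kcal/mol below the complex of the two partners; S8-O1 is 1.64 Å long (bond order 1.15), H1-O2 is 1.01 Å long (0.69), O1-H1 is 1.57 Å long (0.17), O1-O5 is 2.27 Å long (0.04). At 98% of that stretch the path is not yet at its end: the energy there lies 28.7 kcal/mol above the minimum at the product end of the path. The computed step as a whole comes with a reaction energy of -46.7 kcal/mol at B3LYP-D3(BJ)/def2-SVP in the gas phase, in electronic energy, between the minima at the two ends of the path. Oxidised sulfur needs a larger basis than def2-SVP. This step's reaction energy is better taken from ωB97M-V/def2-TZVP, which on the same geometries gives -57.0 kcal/mol.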